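In `C[C:8](=[O:4])[N:7](C)[Si:2](C)(C)c1ccco1>>C/[C:8]([O:4][Si:2](C)(C)c1ccco1)=[N:7]\C`, the bond Si2-O4 forms and the bond Si2-N7 breaks. These two are the bonds made and broken outright; two others change their order.

Which group travels? Si2 carries two methyl groups and a furan ring, joined at the ring carbon next to the ring oxygen, and all three stay on Si2 on both sides of the arrow. Its fourth bond is the one that changes partner: N7 on the left, O4 on the right.

How are the two partners connected? N7 and O4 are both attached to C8, so Si2 passes between two atoms that share one neighbour. No atom comes in from outside, and the two sides of the arrow are isomers.

What must happen at C8? On the left, C8 is the carbonyl carbon of an amide, with a methyl group, a double bond to O4 and a single bond to N7. N7 gives up Si2 and keeps its methyl group and C8, so it is one bond short. O4 takes up Si2 and stays on C8, so it holds two single bonds. Hence N7-C8 rises to a double bond. C8-O4 drops to a single bond.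

What stays out of the change? The methyl group on C8, the methyl group on N7 and the five-membered furan ring with its oxygen take part in none of these bond changes.

How high is the saddle point between the two structures?

Energies are electronic, at B3LYP-D3(BJ)/def2-SVP; the barrier is counted from the minimum at the reactant end of the path; each number in a solvent rests on single points at the gas-phase geometries and is set against the gas phase; 0.5 kcal/mol or less counts as about the same. The calculation finds a barrier of 17.1 kcal/mol in the gas phase for this step.

In acetonitrile the conductor-like model lowers the barrier by 0.1 kcal/mol and SMD lowers it by 0.8 kcal/mol: the first counts as about the same as in the gas phase. In toluene the conductor-like model leaves the barrier unchanged to the tenth of a kcal/mol and SMD lowers it by 0.4 kcal/mol: both count as about the same as in the gas phase. Acetonitrile and toluene leave the barrier about where the other does, 0.1 kcal/mol apart, both in the conductor-like model.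

By charge is meant the IAO charge. The labelled atoms are Si2, the silicon; O4, the oxygen on C8; N7, the nitrogen on C8; and C8, the carbon joined to both, and the bonds that change at them are Si2-O4, which forms, Si2-N7, which breaks, N7-C8, which rises to a double bond, and C8-O4, which drops to a single bond. Signs aside, the labelled atoms bear about as much charge at the transition state as at the reactant end of the path. Take 100 steps computed alike whose labelled atoms bear about as much charge, signs aside, at the transition state: acetonitrile in the conductor-like model lowers the barrier in 46 of them, leaves it about the same in 36 and raises it in 18; this step is among the 36 with about the same barrier; in SMD acetonitrile lowers this step's barrier.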